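I start with the ring of five atoms in which the bonds change, and I take one member to see it: `[N-:2]=[N+:3]=[O:8].C[C:9]#[C:6]c1cc(F)cc(F)c1>>C[c:9]1[n:2][n:3][o:8][c:6]1-c1cc(F)cc(F)c1`. The three-atom partner is `[N-:2]=[N+:3]=[O:8]`. Its ends are N2 and O8, with N3 between them. The other partner carries a triple bond, C6-C9. Two bonds form: O8-C6 and N2-C9. I read the ring off the product `C[c:9]1[n:2][n:3][o:8][c:6]1-c1cc(F)cc(F)c1`: C9, N2, N3, O8 and C6, in that sequence, with C6 joined back to C9.

That much is common to all five members. C9 carries a methyl group every time. What changes is the group on C6, and that group sits directly on a reacting atom.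

Now I sort the five as drawn. Three carry a benzene ring straight on C6: the 3,5-difluorophenyl member `C[C:9]#[C:6]c1cc(F)cc(F)c1`, the 4-methylphenyl member `C[C:9]#[C:6]c1ccc(C)cc1` and the 4-bromophenyl member `C[C:9]#[C:6]c1ccc(Br)cc1`. Among those three, the difference lies out on the benzene ring: two fluorine atoms in one, a methyl group in another, a bromine atom in the third. The benzyl member `C[C:9]#[C:6]Cc1ccccc1` has a benzene ring too, yet a methylene group stands between that ring and C6. The 1,3-dioxolan-2-yl member `C[C:9]#[C:6]C1OCCO1` has a saturated five-membered ring on C6, attached through the carbon between its two oxygen atoms.

Two things are open. How high is the climb for each member? And which other quantity goes along with it?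

Barriers are counted from the complex of the two partners; unless something else is named they are given in electronic energy, in the gas phase, at ωB97M-V/def2-TZVP//B3LYP-D3(BJ)/def2-SVP. I set the 3,5-difluorophenyl member beside the 1,3-dioxolan-2-yl member, and in the calculation the barrier in electronic energy above the complex of the two partners at ωB97M-V/def2-TZVP//B3LYP-D3(BJ)/def2-SVP in the gas phase for the 1,3-dioxolan-2-yl member, 31.7 kcal/mol, is lower than that for the 3,5-difluorophenyl member, 33.1 kcal/mol. Next I pair the two remaining members with a benzene ring on C6: the barrier in electronic energy above the complex of the two partners at ωB97M-V/def2-TZVP//B3LYP-D3(BJ)/def2-SVP in the gas phase for the 4-methylphenyl member, 32.6 kcal/mol, and that for the 4-bromophenyl member, 33.0 kcal/mol, are about the same. The benzyl member is still open, and for it the calculation arrives at a barrier for the benzyl member of 31.6 kcal/mol in electronic energy above the complex of the two partners at ωB97M-V/def2-TZVP//B3LYP-D3(BJ)/def2-SVP in the gas phase. Across all five I read a range of 1.5 kcal/mol between the lowest and the highest value of the barrier in electronic energy above the complex of the two partners at ωB97M-V/def2-TZVP//B3LYP-D3(BJ)/def2-SVP in the gas phase in the series.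

How far have the two new bonds come at the saddle point? The bond orders are of Wiberg's kind, in the IAO basis, at B3LYP-D3(BJ)/def2-SVP. I look at one member: O8-C6 stands at 22% of its change in bond order at the transition state of the 3,5-difluorophenyl member, and N2-C9 stands at 30% of its change in bond order. The same saddle point shows lengths of 2.19 Å for O8-C6 and 2.02 Å for N2-C9. I turn to another member: O8-C6 stands at 23% of its change in bond order at the transition state of the 1,3-dioxolan-2-yl member, and N2-C9 stands at 29% of its change in bond order. Its saddle point shows lengths of 2.14 Å for O8-C6 and 2.05 Å for N2-C9. For the whole group, the transition state is early in all five members.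

Now the reaction energies, one member at a time. The calculation places a reaction energy for the 3,5-difluorophenyl member of -41.3 kcal/mol in electronic energy between the minima at the two ends of the path at ωB97M-V/def2-TZVP//B3LYP-D3(BJ)/def2-SVP in the gas phase. Beside it stands a reaction energy for the 1,3-dioxolan-2-yl member of -43.0 kcal/mol in electronic energy between the minima at the two ends of the path at ωB97M-V/def2-TZVP//B3LYP-D3(BJ)/def2-SVP in the gas phase. Next comes a reaction energy for the 4-methylphenyl member of -42.4 kcal/mol in electronic energy between the minima at the two ends of the path at ωB97M-V/def2-TZVP//B3LYP-D3(BJ)/def2-SVP in the gas phase. Then I have a reaction energy for the 4-bromophenyl member of -41.5 kcal/mol in electronic energy between the minima at the two ends of the path at ωB97M-V/def2-TZVP//B3LYP-D3(BJ)/def2-SVP in the gas phase. Last I read a reaction energy for the benzyl member of -43.2 kcal/mol in electronic energy between the minima at the two ends of the path at ωB97M-V/def2-TZVP//B3LYP-D3(BJ)/def2-SVP in the gas phase.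

Does the reaction energy go along with the barrier here?

Among the five members, in every pair that differs in both, the lower barrier in electronic energy above the complex of the two partners at ωB97M-V/def2-TZVP//B3LYP-D3(BJ)/def2-SVP in the gas phase goes with the lower reaction energy between the minima at the two ends of the path.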